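`COc1ccc(-[n:4]2[n:5][c:3](C)[o:7][c:1]2=O)cc1`

A methyl group sits on C3, and a phenyl ring carrying a methoxy group para to the ring nitrogen sits on N4, in the reaction as drawn: `COc1ccc(-[n:4]2[n:5][c:3](C)[o:7][c:1]2=O)cc1>>COc1ccc([N-:4][N+:5]#[C:3]C)cc1.O=[C:1]=[O:7]`. The step drawn here, read from left to right, is a loss of carbon dioxide from a 1,3,4-oxadiazol-2(3H)-one to a nitrile imine.

What is the reactant made of? It holds a five-membered ring of two nitrogens, two carbons and one oxygen, and a second ring, the aryl ring, is joined to one of those nitrogens. Going round the five-membered ring, N4 is bonded to N5, N5 to C3 by a double bond as drawn, C3 to O7, O7 to C1, and C1 back to N4. C1 also bears a carbonyl oxygen outside the ring. N5 and O7 carry no substituent.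

Which bonds are lost? Two ring bonds: C3-O7 breaks and N4-C1 breaks. These two breaks lie on either side of the stretch that holds C1 and O7, so the ring comes apart into two molecules. No bond forms between atoms that were unconnected in the reactant.

What is new in the products? The carbon dioxide `O=[C:1]=[O:7]` contains C1 and O7: C1-O7 rises to a double bond, and C1 now bears two doubly bonded oxygens. The nitrile imine `C[C:3]#[N+:5][N-:4]c1ccc(OC)cc1` is an open chain with a triple bond drawn between C3 and N5. In it, N5 carries a formal positive charge and N4 a formal negative charge. The methyl group remains on C3 and the aryl group on N4.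

Geometries from B3LYP-D3(BJ)/def2-SVP; on them electronic energies in the gas phase, barriers from the reactant at its lowest located minimum. At M06-2X/def2-TZVP this step's barrier is 59.6 kcal/mol, at ωB97M-V/def2-TZVP 60.2 kcal/mol: a move by +0.6 kcal/mol. Over 82 steps of the class, computed alike, that change has a median of +0.8 kcal/mol; its middle eight tenths run from +0.5 kcal/mol to +1.4 kcal/mol: this step lies inside that span. In eight of ten or more of these steps the class's median, added to the barrier at M06-2X/def2-TZVP, gave the barrier at ωB97M-V/def2-TZVP to within 0.6 kcal/mol: on a next step of the class computed alike allow for that much. On this step itself 59.6 kcal/mol with the median added gives 60.4 kcal/mol, 0.2 kcal/mol from the 60.2 kcal/mol at ωB97M-V/def2-TZVP: within that allowance; with nothing added the two barriers lie 0.6 kcal/mol apart; this step is one of the 82 steps counted.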